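I start with the ring of reacting atoms at the transition state, six of them, in this reaction: `[H]/[N:6]=[N:7]\C.C[CH:2](C)[CH3:1]>>C[C:2](C)=[CH2:1].C[NH:7][NH2:6]`. Going round it, I meet N7, H2, C2, C1, H1 and N6.

First I read the two sides. On the left, N7 carries a methyl group and is double-bonded to N6, and N6 carries one hydrogen. In the four-carbon partner, C2 carries two methyl groups and H2, and C1 carries H1. On the right, C2 and C1 share a double bond, and each nitrogen has gained a hydrogen.

So I can name the changes. N7-H2 forms and H2-C2 breaks. N6-H1 forms and H1-C1 breaks. C2-C1 rises to a double bond, and N7-N6 drops to a single bond. Two bonds form, two break, and all of this belongs to the same step.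

The saddle point and the minima on both sides were optimised at B3LYP-D3(BJ)/def2-SVP in the gas phase. Every other level here is a single point on those geometries: B3LYP/def2-SVP, then M06-2X/def2-TZVP, then ωB97M-V/def2-TZVP. I take them in that order and commit to it.

Two questions are open. How high is this saddle point at each level? And how far does each barrier lie from the barrier at the geometry's own level?

I fix my convention now: energies are given in electronic energy at B3LYP-D3(BJ)/def2-SVP in the gas phase, unless something else is named, and a barrier is counted from the separated molecules.

I begin where the structures were found. The calculation puts the saddle point at a barrier of 37.5 kcal/mol in electronic energy above the separated molecules at B3LYP-D3(BJ)/def2-SVP in the gas phase. Now I keep the structures and change the level. The first single point brings a barrier of 43.4 kcal/mol in electronic energy above the separated molecules at B3LYP/def2-SVP//B3LYP-D3(BJ)/def2-SVP in the gas phase. The second brings a barrier of 47.5 kcal/mol in electronic energy above the separated molecules at M06-2X/def2-TZVP//B3LYP-D3(BJ)/def2-SVP in the gas phase. The third gives me a barrier of 49.3 kcal/mol in electronic energy above the separated molecules at ωB97M-V/def2-TZVP//B3LYP-D3(BJ)/def2-SVP in the gas phase.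

The two sides of the reaction come next, in the same order. At the geometry's own level I have a reaction energy in electronic energy between the separate, relaxed molecules of the two sides at B3LYP-D3(BJ)/def2-SVP in the gas phase that comes to 4.8 kcal/mol. The first single point yields a reaction energy in electronic energy between the separate, relaxed molecules of the two sides at B3LYP/def2-SVP//B3LYP-D3(BJ)/def2-SVP in the gas phase that comes to 4.4 kcal/mol. The second yields a reaction energy in electronic energy between the separate, relaxed molecules of the two sides at M06-2X/def2-TZVP//B3LYP-D3(BJ)/def2-SVP in the gas phase that comes to 2.7 kcal/mol. The third leaves me with a reaction energy in electronic energy between the separate, relaxed molecules of the two sides at ωB97M-V/def2-TZVP//B3LYP-D3(BJ)/def2-SVP in the gas phase that comes to 4.0 kcal/mol.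

That leaves my second question, and I return to the barrier. I hold to the same order of levels and write down one difference at a time. For the first single point, in electronic energy in the gas phase, the change from B3LYP-D3(BJ)/def2-SVP to B3LYP/def2-SVP//B3LYP-D3(BJ)/def2-SVP raises the barrier, counted from the separated molecules, by 5.9 kcal/mol. For the second, in electronic energy in the gas phase, the change from B3LYP-D3(BJ)/def2-SVP to M06-2X/def2-TZVP//B3LYP-D3(BJ)/def2-SVP raises the barrier, counted from the separated molecules, by 10.0 kcal/mol. For the third, in electronic energy in the gas phase, the change from B3LYP-D3(BJ)/def2-SVP to ωB97M-V/def2-TZVP//B3LYP-D3(BJ)/def2-SVP raises the barrier, counted from the separated molecules, by 11.8 kcal/mol.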